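The bonds to make in `C[C:2](Cl)=[C:9]=O.FC(F)[CH:7]=[O:8]>>C[C@@:2]1(Cl)[C:9](=O)[O:8][C@H:7]1C(F)F` are C2-C7 and C9-O8, while C2-C9 and C7-O8 are the double bonds that each drop to a single bond. As drawn, from left to right, this step is a [2+2] cycloaddition of a ketene with a carbonyl compound to a beta-lactone. The ketene is `C[C:2](Cl)=[C:9]=O`. Its cumulated unit runs from C2 through C9 to a terminal oxygen that carries no label: C2 is double-bonded to C9, and C9 is double-bonded to that oxygen. Besides its double bond, C2 bears a methyl group and a chlorine atom, and it carries no hydrogen. C9 has no substituent at all; its two double bonds take up all its valence. The carbonyl compound is `FC(F)[CH:7]=[O:8]`, an aldehyde. Its C7 is double-bonded to O8 and bears one hydrogen and a difluoromethyl group, whose carbon holds two fluorine atoms and one hydrogen. O8 is bonded to C7 alone. Each molecule offers one double bond to the reaction, C2-C9 on the ketene side and C7-O8 on the aldehyde side. The pairing is set by the drawn product: the substituted ketene carbon C2 meets the aldehyde carbon C7, and the central ketene carbon C9 meets the aldehyde oxygen O8. In `C[C@@:2]1(Cl)[C:9](=O)[O:8][C@H:7]1C(F)F` a ring of four atoms closes through C2, C7, O8 and C9. C2 now bears the methyl group, the chlorine atom, C7 and C9; C7 bears its hydrogen, the difluoromethyl group, C2 and O8; O8 links C7 to C9; and C9 holds the terminal oxygen as a ring carbonyl group. C2 and C7 are stereocentres, each drawn with a defined configuration. Counted from the separated molecules: electronic energies, gas phase, geometries from B3LYP-D3(BJ)/def2-SVP throughout. From B3LYP-D3(BJ)/def2-SVP to B3LYP-D3(BJ)/def2-TZVP this step's barrier goes from 16.1 kcal/mol to 19.7 kcal/mol: by +3.6 kcal/mol. Eight of ten of the 357 steps of its class computed alike show a move between +2.2 kcal/mol and +4.1 kcal/mol, with a median of +3.0 kcal/mol: this step lies inside that span. For a next step of this class computed alike: add the class's median to the barrier at B3LYP-D3(BJ)/def2-SVP and allow for 1.1 kcal/mol: so near the sum came to the barrier at B3LYP-D3(BJ)/def2-TZVP in eight of ten or more of these steps. On this step itself 16.1 kcal/mol with the median added gives 19.1 kcal/mol, 0.6 kcal/mol from the 19.7 kcal/mol at B3LYP-D3(BJ)/def2-TZVP: within that allowance.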